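`CC(C)/[CH:4]=[S+:6]/[O-:3].O=[N+]([O-])c1cccc([C:7]#[CH:8])c1`

The sulfine carbon C4 carries an isopropyl group and one hydrogen, and the alkyne has an aryl group on C7 and one hydrogen on C8, the aryl group being a phenyl ring with a nitro group meta to the alkyne: `CC(C)/[CH:4]=[S+:6]/[O-:3].O=[N+]([O-])c1cccc([C:7]#[CH:8])c1>>CC(C)[C@@H:4]1[S:6][O:3][CH:8]=[C:7]1c1cccc([N+](=O)[O-])c1`.

The step drawn here, read from left to right, is a 1,3-dipolar cycloaddition of a sulfine (a thiocarbonyl oxide) to an alkyne. This sulfine has two forms, and this step starts from the one with the larger group on carbon across from the oxygen; its barrier and reaction energy count from that form alone.

What does each molecule offer? The sulfine offers the chain C4, S6, O3, with C4-S6 drawn as a double bond, a formal positive charge on S6 and a formal negative charge on O3. The alkyne offers the triple bond C7-C8, a terminal one, with C8 as its unsubstituted end.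

Which new bonds link the two molecules? Two bonds form. C4-C7 forms between the sulfine carbon and the alkyne carbon that bears the aryl group. O3-C8 forms between the oxygen and the terminal alkyne carbon.

What becomes of the bonds already there? C4-S6 drops to a single bond, and C7-C8 drops to a double bond. The formal charges on S6 and O3 are gone in the product, where S6 is a neutral sulfur bonded to C4 and O3.

What does the product look like? It holds a ring of five atoms, running C4, S6, O3, C8, C7. C4, with three neighbours in the sulfine, has four in the product, all different, and the drawing gives it one configuration.

No structure was relaxed in a solvent model: each such model acts on the gas-phase geometries as they are; one level serves throughout, B3LYP-D3(BJ)/def2-SVP, and the energies are electronic; each barrier stands above the separated molecules. This step has a barrier of 8.9 kcal/mol in the gas phase and one of 12.3 kcal/mol in a conductor-like polarizable continuum model of acetonitrile; that makes a shift of +3.4 kcal/mol. Looking at all 695 counted steps of this class, the shift of the barrier has +3.1 kcal/mol as its median and +1.5 kcal/mol to +4.2 kcal/mol as the span of eight in ten; this step, itself counted, lies within that span. As for a further step of this class, to get the barrier in the conductor-like model of acetonitrile, add 3.1 kcal/mol to the one in the gas phase, the margin being 1.6 kcal/mol (so far does the span reach from its median); what the margin covers is the shift's spread among the counted steps, not a model's error; more than half of the median shift is margin here (1.6 kcal/mol of 3.1 kcal/mol): the direction carries to a further step, the size much less so. Carried out on this step, the rule gives 8.9 kcal/mol plus 3.1 kcal/mol, that is 12.0 kcal/mol; computed in the conductor-like model of acetonitrile, the barrier is 12.3 kcal/mol, so that 0.3 kcal/mol lies between the two, inside the margin; the barrier in the gas phase, left as it is, lies 3.4 kcal/mol from the value computed in the conductor-like model of acetonitrile. A basis as small as def2-SVP describes oxidised sulfur poorly. This step's gas-phase barrier is better taken from ωB97M-V/def2-TZVP, which on the same geometries gives 20.6 kcal/mol.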